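`Br[C+]([CH:8]=[CH2:1])[CH:5]=[CH2:4]>>BrC1=[CH:5][CH2:4][CH2:1][CH+:8]1`

`CC(C)(C)[C+]([CH:8]=[CH2:1])[CH:5]=[CH2:4]>>CC(C)(C)C1=[CH:5][CH2:4][CH2:1][CH+:8]1`

The two reactions drawn here belong to one class: read from left to right, each is a 4 pi electrocyclic ring closure of a pentadienyl cation.

The single change between the two: the bromo member has a bromine atom where the tert-butyl member has a tert-butyl group, on the same carbon. Each reactant is an open chain of five carbons with the positive charge drawn on the middle one, the carbon that bears the group. Two vinyl arms hang from it: C8 double-bonded to C1 on one side, C5 double-bonded to C4 on the other. In both members the chain ends join: C1-C4 forms, the one new bond, and no bond breaks outright. C1-C8 drops to a single bond, and so does C5-C4. The carbon bearing the group takes part in neither the new bond nor these two; it is bonded to C5 and C8, the neighbours of the joining atoms. Each product holds a five-membered carbon ring. The group stays on its carbon, now double-bonded to C5, and the positive charge is drawn on C8.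

The barriers are told in electronic energy, in the gas phase; which barrier is the lower is said only for gaps over 1.0 kcal/mol; each structure is the one optimised at B3LYP-D3(BJ)/def2-SVP, whatever the level of its energy; the two barriers have one kind of zero: the reactant at its lowest located minimum.

The barriers at B3LYP/def2-SVP are 14.8 kcal/mol for the bromo member and 8.0 kcal/mol for the tert-butyl member; the tert-butyl member's is the lower by 6.8 kcal/mol.

The bromo member comes to a barrier of 14.1 kcal/mol at B3LYP-D3(BJ)/def2-SVP, the tert-butyl member to one of 7.8 kcal/mol: the tert-butyl member has the lower one, by 6.3 kcal/mol.

Between B3LYP/def2-SVP and B3LYP-D3(BJ)/def2-SVP the two barriers move by -0.7 kcal/mol (the bromo member) and -0.2 kcal/mol (the tert-butyl member); the gap, the tert-butyl member's barrier less the bromo member's, goes from -6.8 kcal/mol to -6.3 kcal/mol: a move of 0.5 kcal/mol.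

Over 44 counted pairs, made of 31 reactions of this class, 0.2 kcal/mol is the median size of a barrier's move and 0.3 kcal/mol that of a gap's; eight of ten gaps move by 0.7 kcal/mol or less; counted over the 40 pairs whose gap is called at B3LYP/def2-SVP: the same order at B3LYP-D3(BJ)/def2-SVP in 39, the other order in none, too close to call in 1; this pair is among those counted.

When a further pair of the class is taken up, the gap at B3LYP-D3(BJ)/def2-SVP is estimated as the gap at B3LYP/def2-SVP, plus or minus 0.7 kcal/mol in eight cases of ten; a single barrier moves no further here than a gap: 0.2 kcal/mol in the median against 0.3 kcal/mol; none of these numbers says how accurate either level is.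

This pair's gap moves by 0.5 kcal/mol, within the 0.7 kcal/mol that eight of ten keep; and the order stands: the lower barrier is the tert-butyl member's at B3LYP/def2-SVP and at B3LYP-D3(BJ)/def2-SVP.

How often such an estimate holds was counted on some computed cases of the class; for further cases it may hold less often.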